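A: Here is the step: `C[O:3][C:7][CH3:8]>>C[O:3][CH:7]=[CH2:8]`. On the left, C7 carries the methoxy oxygen O3 and the carbon C8, and those are its two bonds. C8 is a methyl carbon, and H8 is one of its three hydrogens.

B: And on the right?

A: The former H8 stands on C7, O3 stays on C7, and C8 is a methylene end doubly bonded to C7. So H8-C7 forms, H8-C8 breaks, and C8-C7 rises to a double bond.

B: What do we call that?

A: As drawn, from left to right, this step is a 1,2-shift of hydrogen in a singlet carbene.

B: Where was the geometry found?

A: The saddle point and the minima on both sides were optimised at B3LYP-D3(BJ)/def2-SVP. Every other level here is a single point on those geometries.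

B: Then two questions stand open. How high is the barrier at the geometry's own level, and how far does the number differ at each of the others?

A: Begin at the geometry's own level. Unless something else is named, an energy here is an electronic energy at B3LYP-D3(BJ)/def2-SVP in the gas phase, and a barrier is counted from the reactant at its lowest located minimum. For this hydrogen shift the calculation gives a 22.1 kcal/mol barrier in electronic energy above the reactant at its lowest located minimum at B3LYP-D3(BJ)/def2-SVP in the gas phase. Across the whole step it finds a reaction energy of -50.0 kcal/mol in electronic energy between the separate, relaxed molecules of the two sides at B3LYP-D3(BJ)/def2-SVP in the gas phase.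

B: Keep the functional and take the other basis set: what comes out at B3LYP-D3(BJ)/6-31G(d)?

A: That single point gives a 25.3 kcal/mol barrier in electronic energy above the reactant at its lowest located minimum at B3LYP-D3(BJ)/6-31G(d)//B3LYP-D3(BJ)/def2-SVP in the gas phase. For the two sides of the step it has a reaction energy of -48.1 kcal/mol in electronic energy between the separate, relaxed molecules of the two sides at B3LYP-D3(BJ)/6-31G(d)//B3LYP-D3(BJ)/def2-SVP in the gas phase.

B: How far is that from the geometry's own level?

A: Set against B3LYP-D3(BJ)/def2-SVP, B3LYP-D3(BJ)/6-31G(d)//B3LYP-D3(BJ)/def2-SVP raises the barrier, counted from the reactant at its lowest located minimum, by 3.1 kcal/mol, both in electronic energy in the gas phase.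

B: Now the other functionals, with the basis set of the geometry kept. What about PBE0-D3(BJ)/def2-SVP?

A: Here the calculation arrives at a 20.0 kcal/mol barrier in electronic energy above the reactant at its lowest located minimum at PBE0-D3(BJ)/def2-SVP//B3LYP-D3(BJ)/def2-SVP in the gas phase. The step as a whole comes to a reaction energy of -51.3 kcal/mol in electronic energy between the separate, relaxed molecules of the two sides at PBE0-D3(BJ)/def2-SVP//B3LYP-D3(BJ)/def2-SVP in the gas phase. Set against B3LYP-D3(BJ)/def2-SVP, PBE0-D3(BJ)/def2-SVP//B3LYP-D3(BJ)/def2-SVP lowers the barrier, counted from the reactant at its lowest located minimum, by 2.1 kcal/mol, both in electronic energy in the gas phase.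

B: And the remaining one, ωB97X-D/def2-SVP?

A: For the same saddle point it yields a 22.1 kcal/mol barrier in electronic energy above the reactant at its lowest located minimum at ωB97X-D/def2-SVP//B3LYP-D3(BJ)/def2-SVP in the gas phase. The two sides stand at a reaction energy of -49.9 kcal/mol in electronic energy between the separate, relaxed molecules of the two sides at ωB97X-D/def2-SVP//B3LYP-D3(BJ)/def2-SVP in the gas phase. Set against B3LYP-D3(BJ)/def2-SVP, ωB97X-D/def2-SVP//B3LYP-D3(BJ)/def2-SVP moves the barrier, counted from the reactant at its lowest located minimum, by 0.0 kcal/mol, which counts as about the same, both in electronic energy in the gas phase.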